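Which bonds have to be made and which broken in `C[Si](C)(C)CC[C:6]#[CH:8].C[S:4][OH:5]>>C[Si](C)(C)CC/[CH:6]=[CH:8]/[S@:4](C)=[O:5]`? Two bonds form, C6-H5 and C8-S4, and one breaks, O5-H5.

As drawn, from left to right, this step is a syn addition of a sulfenic acid to an alkyne over five centres, giving the vinyl sulfoxide.

What is the alkyne? It is `[CH:8]#[C:6]CC[Si](C)(C)C`, with its triple bond between C6 and C8. C8 is the terminal carbon and bears one hydrogen. C6 bears a chain of two methylene groups, and the second methylene carries the trimethylsilyl group.

What is its partner? It is `C[S:4][OH:5]`, the sulfenic acid. S4 bears a methyl group and is joined by a single bond to O5. O5 bears H5, the hydrogen that C6 receives.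

What is new in the product, `C[S@:4](=[O:5])/[CH:8]=[CH:6]/CC[Si](C)(C)C`? C6 now bears the former H5 beside its chain, and C8 bears S4 beside its own hydrogen. The two carbons are joined by a double bond, with the sulfur and the chain on opposite sides of it as drawn. S4 now bears C8 and is joined to O5 by a double bond, and O5 carries no hydrogen.

The two barriers told here count from the separated molecules; in this class two molecules meet at the saddle point; all at B3LYP-D3(BJ)/def2-SVP, geometries and harmonic frequencies too, as ideal gases at 298.15 K and 1 atm each. Zero-point energy, thermal enthalpy and entropy all change on the way up; the first two changes, and minus the temperature times the third, make the electronic barrier a free energy of activation. The electronic barrier of this step, 8.4 kcal/mol, becomes 19.8 kcal/mol in free energy: the correction amounts to +11.4 kcal/mol. +13.3 kcal/mol is the entropy term by itself: where two molecules moved and turned freely, one unit does so at the saddle point, and the rest has become vibration.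

338 steps counted for the class: a median correction of +10.7 kcal/mol, four in five between +9.4 kcal/mol and +12.2 kcal/mol; this step's correction lies inside that range. Adding 10.7 kcal/mol to the electronic barrier of each of these steps gave the one in free energy to within 1.5 kcal/mol in at least four cases in five: the margin to keep. 8.4 kcal/mol plus 10.7 kcal/mol makes 19.1 kcal/mol; computed: 19.8 kcal/mol; the gap, 0.7 kcal/mol, lies inside the margin. B3LYP-D3(BJ)/def2-SVP puts this step's electronic barrier too low: on the same geometries ωB97M-V/def2-TZVP gives 15.5 kcal/mol.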